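Before any energy, look at what is drawn: `CC(C)O[C:4](=[O:6])[CH:2]=[C:3]=[O:9].CCO[C:10]#[CH:5]>>CCO[c:10]1[o:6][c:4](OC(C)C)[cH:2][c:3](=[O:9])[cH:5]1`. In `CC(C)O[C:4](=[O:6])[CH:2]=[C:3]=[O:9]` the chain runs from O9 through C3 and C2 to C4, and C4 carries O6 and the isopropoxy group. In `[CH:5]#[C:10]OCC` the triple bond joins C10, which carries the ethoxy group, to C5, which carries a hydrogen. Two bonds must form, O6-C10 and C3-C5. The product `CCOc1cc(=O)cc(OC(C)C)o1` is drawn with a six-membered ring that holds one oxygen.

What has been altered between the two reactions? The second one starts from `[CH:5]#[C:10]OC`, with a methoxy group on C10, and ends in `CO[c:10]1[cH:5][c:3](=[O:9])[cH:2][c:4](OC(C)C)[o:6]1`. So the varied group sits on an atom of a forming bond, and C5 lies next to that atom. From the structures alone, what should this do to the barrier?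

The forecaster reasoned that the two alkoxy groups would be nearly identical donors. It thought an ethyl would be a slightly better inductive donor than a methyl. It assumed that the extra methylene would stay clear of the forming bonds. The forecaster expected the ethoxy member to have a very slightly lower barrier, and it judged that the two barriers would be about the same.

Now the energies. What follows is electronic energy at ωB97M-V/def2-TZVP on geometries from B3LYP-D3(BJ)/def2-SVP in the gas phase wherever nothing else is named, with each barrier counted from the separated molecules. The blind forecast that the two barriers would come out about the same does not hold: the barrier in electronic energy above the separated molecules at ωB97M-V/def2-TZVP//B3LYP-D3(BJ)/def2-SVP in the gas phase for the methoxy member, 11.3 kcal/mol, is higher than that for the ethoxy member, 9.9 kcal/mol. Read from one member to the other, the barrier in electronic energy above the separated molecules at ωB97M-V/def2-TZVP//B3LYP-D3(BJ)/def2-SVP in the gas phase of the methoxy member lies 1.4 kcal/mol above that of the ethoxy member. Then the size of that gap: the blind forecast of 0.3 kcal/mol for the gap between the two barriers in electronic energy above the separated molecules at ωB97M-V/def2-TZVP//B3LYP-D3(BJ)/def2-SVP in the gas phase came out 1.1 kcal/mol too small.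

A barrier is one number, and a sceptic wants to see the transition states behind it. Which bonds have moved there, and by how much? Bond orders are Wiberg bond orders in the IAO basis, at B3LYP-D3(BJ)/def2-SVP. The varied group stands on C10. The bond to question is O6-C10, set against C3-C5. At the transition state of the ethoxy member, O6-C10 is less advanced than C3-C5. At the transition state of the methoxy member, C3-C5 is further along than O6-C10.

Do the members differ in the extent of that progress, or in how evenly the two bonds move? The two members are about the same in the mean share of their change in bond order that the two forming bonds have made, the share of its change in bond order that O6-C10 has made, the share of its change in bond order that C3-C5 has made and the synchronicity, all at the transition state. And where on the path does the saddle point stand? The transition state is early in both members.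

Where does the step end, once the ring is closed? The reaction energy in electronic energy between the separate, relaxed molecules of the two sides at ωB97M-V/def2-TZVP//B3LYP-D3(BJ)/def2-SVP in the gas phase for the methoxy member, -55.7 kcal/mol, is lower than that for the ethoxy member, -54.4 kcal/mol.

What of the two barriers with the method that supplied the geometries? The barrier in electronic energy above the separated molecules at B3LYP-D3(BJ)/def2-SVP in the gas phase for the methoxy member, 4.3 kcal/mol, is higher than that for the ethoxy member, 3.2 kcal/mol.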